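The forecaster saw the structures, the bonds that change, the level and the medium; it saw no number of the calculation. We write what it saw on the board: `CS(=O)(=O)[N:5]=[N+:2]=[N-:7].COC[CH:6]=[C:4](C)C>>COC[C@@H:6]1[N:7]=[N:2][N:5](S(C)(=O)=O)[C:4]1(C)C`. As drawn, from left to right, this step is a 1,3-dipolar cycloaddition of an azide to an alkene. Partner A is `CS(=O)(=O)[N:5]=[N+:2]=[N-:7]`, which bears N2, N5 and N7, and partner B is `COC[CH:6]=[C:4](C)C`, which bears C4 and C6.

Let us read the drawing slowly. N5 carries the methylsulfonyl group, and N7 stands at the open end of the azide chain. C6 bears the methoxymethyl group and one hydrogen, and C4 bears two methyl groups. Two new bonds must form, N5-C4 and N7-C6. N5-N2 drops to a single bond, and C4-C6 drops to a single bond. The drawn product is a ring of five atoms, with N2 between N5 and N7.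

The forecaster reasoned that the sulfonyl group would make the azide electron-poor, and that the alkene would donate charge toward N7. It expected N7-C6 to carry the main charge transfer and to stand tighter at the saddle point. The two methyl groups on C4 and the sulfonyl group on N5 should delay N5-C4 and keep it longer. The forecaster thought the methyl groups would also help the alkene meet the azide. The forecaster argued that the carbon with two methyl groups would add a cost, and that azide additions to plain alkenes should be slow by nature. The forecaster assumed that a weakly bound complex would have paid the entropy already, and it guessed its free-energy barrier from that start. The forecaster pictured both forming bonds stretched well beyond their final lengths and the alkene only partly pyramidalised. It concluded that the transition state would be central.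

We turn now to the calculated saddle point. The path runs in one stage, and the saddle point carries a single imaginary frequency of 296i cm-1. The optimised structure has N5-C4 measuring 2.28 Å at the transition state. The forecast of 2.35 Å for N5-C4 came out 0.07 Å too long, which counts as a hit. At the other end of the azide chain, the optimised structure shows N7-C6 measuring 2.14 Å. The forecast of 2.05 Å for N7-C6 came out 0.09 Å too short, which counts as a hit. For comparison, the closed ring has N5-C4 measuring 1.50 Å at the product end of the path and N7-C6 measuring 1.48 Å. Now the motion across the saddle: of the stretching of the two forming bonds in the imaginary mode, N5-C4 makes up 33%, and of the stretching of the two forming bonds in the imaginary mode, N7-C6 makes up 67%.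

Let us fix our terms for bonding: by bond order is meant the Wiberg bond order in the IAO basis, by charge the IAO charge, at B3LYP-D3(BJ)/def2-SVP. The new contacts carry an N5-C4 bond order of 0.22 at the transition state and an N7-C6 bond order of 0.36. Inside the two partners, the calculation has an N5-N2 bond order of 1.36, a C4-C6 bond order of 1.49 and an N2-N7 bond order of 2.12. N5-C4 stands at 24% of its change in bond order, and N7-C6 stands at 36% of its change in bond order. The pair shows a synchronicity of 0.80 at the transition state, and on average the two forming bonds stand at 30% of their change in bond order at the transition state. The blind forecast that the transition state would be central does not hold: the saddle point is early.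

Charge has moved as well: partner A has taken up 0.19 e of charge at the transition state, and partner B has given up 0.19 e of charge at the transition state. On the alkene we write down C6 with a charge of -0.22 e at the reactant end of the path and C6 with a charge of -0.17 e at the transition state. Its neighbour has C4 with a charge of 0.06 e at the reactant end of the path and C4 with a charge of 0.12 e at the transition state.

Energies come now, and the level is B3LYP-D3(BJ)/def2-TZVP//B3LYP-D3(BJ)/def2-SVP in the gas phase and the energies are given in free energy (harmonic, 1 atm), unless something else is named; a barrier is counted from the complex of the two partners. For the whole step, the calculation has a -9.2 kcal/mol reaction energy in free energy (harmonic, 1 atm) between the minima at the two ends of the path at B3LYP-D3(BJ)/def2-TZVP//B3LYP-D3(BJ)/def2-SVP in the gas phase. That leaves the height of the barrier. With the saddle point and the minima on both sides kept as optimised at B3LYP-D3(BJ)/def2-SVP, the barrier in free energy (harmonic, 1 atm) above the complex of the two partners in the gas phase comes to 20.4 kcal/mol at B3LYP-D3(BJ)/def2-SVP, 19.7 kcal/mol at B3LYP/6-31G(d), 17.9 kcal/mol at B3LYP-D3(BJ)/6-31G(d), 22.2 kcal/mol at ωB97X-D/6-311+G(d,p) and 21.1 kcal/mol at B3LYP-D3(BJ)/def2-TZVP. The blind forecast of 23.0 kcal/mol for the barrier in free energy (harmonic, 1 atm) above the complex of the two partners at B3LYP-D3(BJ)/def2-TZVP//B3LYP-D3(BJ)/def2-SVP in the gas phase came out 1.9 kcal/mol too high, which counts as a hit. For steps of this kind the more reliable ωB97M-V/def2-TZVP puts the reaction energy about 11 kcal/mol lower than B3LYP-D3(BJ)/def2-TZVP does, which would make it about -20 kcal/mol in free energy for this step.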